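Which bonds have to be broken and made in `CC[n:4]1[n:3][c:9](-c2cccc(Cl)c2)[o:7][c:8]1=O>>CC[N-:4][N+:3]#[C:9]c1cccc(Cl)c1.O=[C:8]=[O:7]`, and what stands at the reacting atoms on each side? As drawn, from left to right, this step is a loss of carbon dioxide from a 1,3,4-oxadiazol-2(3H)-one to a nitrile imine. C9-O7 and N4-C8 are the two bonds that break, both of them ring bonds of the reactant, and no bond appears between atoms that were apart. The reactant `CC[n:4]1[n:3][c:9](-c2cccc(Cl)c2)[o:7][c:8]1=O` is a five-membered ring whose atoms are, in sequence, N4, N3, C9, O7 and C8. C8 is a carbonyl carbon: it is bonded to N4 and O7 within the ring and holds an oxygen outside the ring by a double bond. N4 carries an ethyl group. C9 carries a phenyl ring with a chlorine meta to the point of attachment. N3 bears no substituent, and no atom of the reactant has a formal charge. Cutting the two ring bonds gives two separate molecules. One product is carbon dioxide, `O=[C:8]=[O:7]`, made up of C8, O7 and the carbonyl oxygen, with C8 at its centre; C8-O7 rises to a double bond. The other product, `CC[N-:4][N+:3]#[C:9]c1cccc(Cl)c1`, is an open chain in which the ethyl group stands on N4, then come N3 and C9, and the chlorophenyl ring stands on C9. N4 has a formal negative charge and N3 a formal positive charge. C9-N3, a double bond in the ring when the bonds are drawn out, is a triple bond in this open chain. A reaction energy is the difference between the separate, relaxed molecules of the two sides; both levels are run on one set of geometries, from B3LYP-D3(BJ)/def2-SVP; the energies are electronic, in the gas phase. This step's reaction energy reads 45.7 kcal/mol at B3LYP/def2-SVP and 50.0 kcal/mol at B3LYP-D3(BJ)/def2-SVP: a shift of +4.3 kcal/mol. Within the class, over 111 counted steps, the shift has a median of +4.6 kcal/mol, eight of ten from +3.9 kcal/mol to +5.1 kcal/mol; this step is among those counted and lies inside that span. On a further step of the class, the reaction energy at B3LYP-D3(BJ)/def2-SVP is estimated as the one at B3LYP/def2-SVP plus 4.6 kcal/mol, with a margin of 0.7 kcal/mol, that span's farthest reach from its median; that margin is on the change of level alone. This step by the rule: 45.7 kcal/mol plus 4.6 kcal/mol comes to 50.3 kcal/mol; the value computed at B3LYP-D3(BJ)/def2-SVP is 50.0 kcal/mol, 0.3 kcal/mol away, inside the margin.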